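Shown `O=C(Nc1cccc(C(F)(F)F)c1)c1cnc([S@:3]([CH2:1][CH:8]=[CH2:7])=[O:2])nc1>>O=C(Nc1cccc(C(F)(F)F)c1)c1cnc([S:3][O:2][CH2:7][CH:8]=[CH2:1])nc1`, the forecaster thought of a weak sulfur-carbon bond and a polarized, nucleophilic sulfoxide oxygen. The drawing shows a [2,3]-sigmatropic shift of an allyl sulfoxide.

Read the drawing atom by atom. In the reactant, S3 carries O2, the ring carbon between the two ring nitrogens and the allyl chain, which runs from C1 through C8 to C7 with its double bond between C8 and C7. In the product, O2 sits between S3 and C7, and the double bond lies between C8 and C1. So C7-O2 forms and C1-S3 breaks in the same step, S3-O2 drops to a single bond, C7-C8 drops to a single bond and C8-C1 rises to a double bond. No bond of the amide or of the trifluoromethyl group changes in the drawing.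

The forecaster reasoned that the pyrimidine ring would pull hard on the sulfur. It expected this pull to make C1-S3 easier to break. It also expected the same pull to make O2 a poorer nucleophile. The forecaster judged that these two effects should largely cancel, with perhaps a slight net lowering of the barrier. The remote trifluoromethyl anilide should have almost no effect. The forecaster pictured a polar, loose transition state. It expected both C1-S3 and C7-O2 to be fairly long there.

Now the calculation. A neural network potential, OrbMol v2, supplied both geometries and energies. All is gas phase and electronic energy, with the minimum at the reactant end of the path as the zero, unless said otherwise. The calculation gives this step a barrier that comes to 21.9 kcal/mol. The blind forecast of 20.5 kcal/mol for the barrier proved 1.4 kcal/mol too low. On the overall energy, the step comes with a reaction energy that comes to -5.4 kcal/mol between the minima at the two ends of the path. Only one starting conformer was followed.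

Next, the bonds themselves. GFN2-xTB supplied the Wiberg bond orders. The saddle point has a bond order of 0.32 for C7-O2 at the transition state and a bond order of 0.36 for C1-S3. The sulfur-oxygen bond and the two carbon-carbon bonds of the allyl chain show a bond order of 1.64 for S3-O2, a bond order of 1.48 for C8-C1 and a bond order of 1.46 for C7-C8.

Now the lengths, beginning with the breaking bond. The optimised structures have C1-S3 measuring 1.84 Å at the reactant end of the path and C1-S3 measuring 2.39 Å at the transition state. The forecast of 2.40 Å for C1-S3 proved 0.01 Å too long. The forming bond shows C7-O2 measuring 1.45 Å at the product end of the path and C7-O2 measuring 2.04 Å at the transition state. The forecast of 2.05 Å for C7-O2 proved 0.01 Å too long. The potential's training target was ωB97M-V/def2-TZVPD, which it reproduces approximately. The numbers include one correction fitted to DFT on like steps: the energy of the saddle point was lowered by three tenths of a kcal/mol. The sign of the gas-phase reaction energy is no guide to solution, where an allylic sulfoxide is as a rule favoured over its sulfenate, though less so with an electron-poor ring on sulfur.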